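`c1ccc(-c2ccccc2[C:2]2=[CH:6][C:5](=[O:8])[C:10](=[O:3])[O:1]2)cc1`

Take nothing on trust; begin with the drawing. The reactant is built on a five-membered ring. C10 bears the carbonyl oxygen O3 and sits between the ring oxygen O1 and C5, and C5 bears the carbonyl oxygen O8, so two carbonyl groups stand side by side. On the far side of O1 lies C2, which carries the biphenyl group and is double-bonded to C6, the one ring carbon with a hydrogen. The step as drawn is `c1ccc(-c2ccccc2[C:2]2=[CH:6][C:5](=[O:8])[C:10](=[O:3])[O:1]2)cc1>>c1ccc(-c2ccccc2[C:2]([CH:6]=[C:5]=[O:8])=[O:1])cc1.[C-:10]#[O+:3]`. As drawn, from left to right, this step is a loss of carbon monoxide from a furan-2,3-dione to an alpha-oxoketene. Two bonds break, O1-C10 and C10-C5, both at C10. In the drawn product O1-C2 rises to a double bond, C5-C6 rises to a double bond, C10-O3 rises to a triple bond, and C6-C2 drops to a single bond.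

From the structures one would expect C10-C5 to be the weak point. The forecaster reasoned that two adjacent carbonyl groups repel each other. It argued that ester-type stabilisation would hold O1-C10 together for longer. The forecaster expected C10-C5 to stretch and break first, with O1-C10 lagging. It pictured a path in two stages, with the release of O1 completed in a second phase. The forecaster reasoned that losing carbon monoxide would make the step easy, and that the transition state should lie central. The biphenyl group on C2 was expected to lower the barrier somewhat.

Throughout, energies are given in electronic energy at B3LYP-D3(BJ)/def2-SVP in the gas phase, unless something else is named, and a barrier is counted from the minimum at the reactant end of the path. Likewise, by bond order is meant the Wiberg bond order in the IAO basis, by charge the IAO charge.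

How firmly is C10 tied to O1 and C5 at a point on the climb? 26% into the stretch of the path in which the bonds change, the electronic energy at B3LYP-D3(BJ)/def2-SVP in the gas phase stands at 22.8 kcal/mol above the minimum at the reactant end of the path; O1-C10 is 1.82 Å long (bond order 0.50), C10-C5 is 1.79 Å long (0.66). And the sequence at C10? The blind forecast that C10-C5 would change before O1-C10 along the path does not hold: along the path O1-C10 changes before C10-C5. In the calculation, O1-C10 is half changed at 26% of the stretch of the path in which the bonds change, and C10-C5 is half changed at 42% of that stretch. Does the path come apart into phases? The blind forecast that the path would run in two stages does not hold: along the path the bonds change in one stage.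

Where, then, does the transition state lie? The transition state comes at 47% of the stretch of the path in which the bonds change. How do O1-C10 and C10-C5 compare at that point? At the transition state, O1-C10 is further along than C10-C5. The blind forecast that the transition state would be central does not hold: judged by how far the bond changes have come, the transition state is late.

How high is that point? The calculation arrives at a barrier in electronic energy above the minimum at the reactant end of the path at B3LYP-D3(BJ)/def2-SVP in the gas phase that comes to 28.6 kcal/mol. Beside it stands a barrier in electronic energy above the minimum at the reactant end of the path at ωB97M-V/def2-TZVP//B3LYP-D3(BJ)/def2-SVP in the gas phase that comes to 28.1 kcal/mol. The blind forecast of 33.0 kcal/mol for the barrier in electronic energy above the minimum at the reactant end of the path at B3LYP-D3(BJ)/def2-SVP in the gas phase was 4.4 kcal/mol too high.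

What remains of O1-C10 and C10-C5 at the close of the stretch? 97% into the stretch of the path in which the bonds change, the electronic energy at B3LYP-D3(BJ)/def2-SVP in the gas phase stands at 23.1 kcal/mol above the minimum at the reactant end of the path; O1-C10 is 2.47 Å long (bond order 0.08), C10-C5 is 2.70 Å long (0.05). The point at 97% of that stretch is not the path's end: its energy stands 4.6 kcal/mol above the minimum at the product end of the path. The step has a reaction energy in electronic energy between the minima at the two ends of the path at B3LYP-D3(BJ)/def2-SVP in the gas phase that comes to 18.5 kcal/mol.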